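`C[C@:5](c1ccc(O)cc1)([CH2:3][CH:6]=[CH2:2])[CH:7]=[CH2:9]`

As drawn, the reacting carbon C5 is quaternary: it carries a methyl group, a phenol ring, the methylene carbon C3 and the vinyl carbon C7. C3 is joined to C6, which is double-bonded to the methylene end C2, and C7 is double-bonded to the methylene end C9. The whole step reads `C[C@:5](c1ccc(O)cc1)([CH2:3][CH:6]=[CH2:2])[CH:7]=[CH2:9]>>C/[C:5](c1ccc(O)cc1)=[CH:7]\[CH2:9][CH2:2][CH:6]=[CH2:3]`. As drawn, from left to right, this step is a Cope rearrangement. The new bond C2-C9 forms and C3-C5 breaks. C6-C3 and C5-C7 each rise to a double bond, while C2-C6 and C7-C9 each drop to a single bond. In the drawn product, the double bond C5-C7 stands on the carbon that bears the phenol ring. At the transition state the six reacting atoms form a ring in the boat arrangement.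

The forecaster reasoned that a boat would lie above the chair for the same substrate. It thought the aryl and methyl groups on C5 would stabilise the character developing there as C3-C5 lengthened. The forecaster judged that these groups and the new conjugation with the ring would pull the barrier below that of an unsubstituted boat. The forecaster concluded that the breaking of C3-C5 should run ahead of the closing of C2-C9 because the stabilising groups sit on the carbon that would lose its bond. The forecaster expected a transition state roughly midway between the two ends, and it expected a single concerted stage with no intermediate.

For the path itself, the level is B3LYP-D3(BJ)/def2-SVP in the gas phase, the energies are given in electronic energy and a barrier is counted from the minimum at the reactant end of the path, unless something else is named. Bond orders are Wiberg bond orders in the IAO basis. The bonds to watch along the path are C3-C5 and C2-C9. Once 3% of the stretch of the path in which the bonds change lies behind, the electronic energy at B3LYP-D3(BJ)/def2-SVP in the gas phase has come to 18.1 kcal/mol above the minimum at the reactant end of the path; C2-C9 measures 2.78 Å (bond order 0.02), C3-C5 measures 1.73 Å (0.85).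

Where does the transition state lie? The transition state is reached at 50% of the stretch of the path in which the bonds change. On that position, the blind forecast that the transition state would be central holds: at the transition state the two forming and breaking bonds stand, on average, at 48% of their change in bond order; under 40% counts as early and over 60% as late, so it is central; the per cent of the stretch measures something else, the place on the way.

Do C3-C5 and C2-C9 change together or one after the other? C3-C5 is half changed at 39% of the stretch of the path in which the bonds change, and C2-C9 is half changed at 62% of that stretch. C3-C5 is further along than C2-C9 at the transition state. As for the sequence, the blind forecast that C3-C5 would change before C2-C9 along the path holds: along the path C2-C9 lags behind C3-C5.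

How many stages does the path run through? The forecast that the path would run in one stage holds: the path has a single stage.

The same two bonds, C2-C9 and C3-C5, come up again at the next point. Once 73% of the stretch of the path in which the bonds change lies behind, the electronic energy at B3LYP-D3(BJ)/def2-SVP in the gas phase has come to 28.1 kcal/mol above the minimum at the reactant end of the path; C2-C9 measures 2.07 Å (bond order 0.65), C3-C5 measures 2.54 Å (0.11). At 73% of that stretch the path is not yet at its end: the energy there lies 34.2 kcal/mol above the minimum at the product end of the path. The calculation gives a reaction energy that comes to -6.1 kcal/mol between the minima at the two ends of the path, in electronic energy at B3LYP-D3(BJ)/def2-SVP in the gas phase.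

How high is the barrier? Energies recomputed on these geometries yield a 44.6 kcal/mol barrier above the minimum at the reactant end of the path, in electronic energy at ωB97M-V/def2-TZVP//B3LYP-D3(BJ)/def2-SVP in the gas phase. The path's own profile has a 34.8 kcal/mol barrier above the minimum at the reactant end of the path, in electronic energy at B3LYP-D3(BJ)/def2-SVP in the gas phase. The blind forecast of 35.0 kcal/mol for the barrier in electronic energy above the minimum at the reactant end of the path at B3LYP-D3(BJ)/def2-SVP in the gas phase was 0.2 kcal/mol too high, which counts as a hit.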